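`C=[C:8]([C:2](C)=O)[C:4](C)(C)[OH:3]`

The ring to watch holds four atoms at the saddle point, C2, O3, C4 and C8, and the step it belongs to is `C=[C:8]([C:2](C)=O)[C:4](C)(C)[OH:3]>>C=[C:8]=[C:4](C)C.C[C:2](=O)[OH:3]`. Read the two sides atom by atom. In the reactant C8 carries a methylene end and stands between C2, the carbonyl carbon of the acetyl group, and C4, which bears two methyl groups and the hydroxyl oxygen O3. On the product side O3 stands on C2, and C8 is the centre of a chain of two double bonds, one of them to C4. So the hydroxyl oxygen changes carbons: C2-O3 forms, C4-O3 breaks, C2-C8 breaks, and C4-C8 rises to a double bond. One molecule goes in and two come out.

The saddle point and the minima on both sides were optimised at B3LYP-D3(BJ)/def2-SVP; every other level here is a single point on those structures. A barrier for this step is a barrier at some level, so what has to be known is how far the number differs from one level to another. What does the dispersion term do to the barrier? What does each of the other two levels do? And how high is the saddle point at each? What follows is electronic energy at B3LYP-D3(BJ)/def2-SVP in the gas phase wherever nothing else is named, with each barrier counted from the minimum at the reactant end of the path.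

Start with the dispersion term: at B3LYP-D3(BJ)/def2-SVP, in electronic energy, the D3(BJ) dispersion term moves the barrier, counted from the minimum at the reactant end of the path, by 0.1 kcal/mol, which counts as about the same. Two further levels remain, each with its own functional and basis set, and they are best taken one at a time. Set against B3LYP-D3(BJ)/def2-SVP, M06-2X/def2-TZVP//B3LYP-D3(BJ)/def2-SVP raises the barrier, counted from the minimum at the reactant end of the path, by 6.7 kcal/mol, both in electronic energy in the gas phase. The remaining level needs the same check: set against B3LYP-D3(BJ)/def2-SVP, ωB97M-V/def2-TZVP//B3LYP-D3(BJ)/def2-SVP raises the barrier, counted from the minimum at the reactant end of the path, by 3.6 kcal/mol, both in electronic energy in the gas phase.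

Shifts are differences, and a sceptic wants the barriers themselves, in the same order of levels. For the level of the geometry the calculation has a 64.2 kcal/mol barrier in electronic energy above the minimum at the reactant end of the path at B3LYP-D3(BJ)/def2-SVP in the gas phase. Removing the dispersion term leaves a 64.3 kcal/mol barrier in electronic energy above the minimum at the reactant end of the path at B3LYP/def2-SVP//B3LYP-D3(BJ)/def2-SVP in the gas phase. Next stands a 70.9 kcal/mol barrier in electronic energy above the minimum at the reactant end of the path at M06-2X/def2-TZVP//B3LYP-D3(BJ)/def2-SVP in the gas phase. The remaining single point brings a 67.8 kcal/mol barrier in electronic energy above the minimum at the reactant end of the path at ωB97M-V/def2-TZVP//B3LYP-D3(BJ)/def2-SVP in the gas phase.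

A barrier leaves one thing open: how far apart in energy are the two ends of the path? The order of levels stays the same. The geometry's own level yields a reaction energy in electronic energy between the minima at the two ends of the path at B3LYP-D3(BJ)/def2-SVP in the gas phase that comes to 12.1 kcal/mol. Removing the dispersion term leaves a reaction energy in electronic energy between the minima at the two ends of the path at B3LYP/def2-SVP//B3LYP-D3(BJ)/def2-SVP in the gas phase that comes to 9.9 kcal/mol. The next single point has a reaction energy in electronic energy between the minima at the two ends of the path at M06-2X/def2-TZVP//B3LYP-D3(BJ)/def2-SVP in the gas phase that comes to 12.5 kcal/mol. The remaining one ends on a reaction energy in electronic energy between the minima at the two ends of the path at ωB97M-V/def2-TZVP//B3LYP-D3(BJ)/def2-SVP in the gas phase that comes to 13.4 kcal/mol.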